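Which bonds have to be made and broken in `CC(=O)[C:6]#[N+:7][O-:4].COC[C:5]#[N:3]>>COC[c:5]1[o:4][n:7][c:6](C(C)=O)[n:3]1`, and what stands on each side?

The bonds to make are C6-N3 and O4-C5, each joining an atom of one molecule to an atom of the other.

The step drawn here, read from left to right, is a 1,3-dipolar cycloaddition of a nitrile oxide to a nitrile.

On the left, the nitrile oxide `CC(=O)[C:6]#[N+:7][O-:4]` runs C6, N7, O4 in a row: C6 is triple-bonded to N7, N7 carries a formal positive charge, and O4, singly bonded to N7, carries a formal negative charge. An acetyl group stands on C6, joined through its carbonyl carbon. Its partner, the nitrile `COC[C:5]#[N:3]`, has the triple bond N3-C5, with N3 at the end of the chain and a methoxymethyl group on C5. On the right stands `COC[c:5]1[n:3][c:6](C(C)=O)[n:7][o:4]1`, a neutral oxadiazole, whose five-membered ring consists of O4, N7, C6, N3 and C5. As for breaking, no pair of bonded atoms comes apart as drawn: C6-N7 and N3-C5, triple on the left, are each a double bond of the ring in a Kekulé drawing. The formal charges on N7 and O4 are gone on the right.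

Electronic energies in the gas phase are used throughout; reaction energies are differences between the separate, relaxed molecules of the two sides; one set of geometries, optimised at B3LYP-D3(BJ)/def2-SVP, serves both levels.

This step's reaction energy reads -54.0 kcal/mol at B3LYP-D3(BJ)/def2-SVP and -59.0 kcal/mol at ωB97M-V/def2-TZVP; the shift is -5.0 kcal/mol.

For this class (66 counted steps), the median shift is -4.7 kcal/mol, with eight of ten between -5.3 kcal/mol and -3.6 kcal/mol; this step is among those counted and lies inside that span.

For a further step of this class, take 4.7 kcal/mol off the value at B3LYP-D3(BJ)/def2-SVP, and the result estimates that step's reaction energy at ωB97M-V/def2-TZVP, with a margin of 1.1 kcal/mol (how far that span reaches from its median); it is the shift's spread that the margin measures: how near either level comes to the true value is another matter.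

For this step the rule yields -54.0 kcal/mol less 4.7 kcal/mol, that is -58.7 kcal/mol, where ωB97M-V/def2-TZVP gives -59.0 kcal/mol, a gap of 0.3 kcal/mol, inside the margin.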